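`CO[C:5](=[O:9])[N-:4][N+:6]#[C:8]COC(C)=O`

On N4, which carries the negative charge, sits a methoxycarbonyl group: C5 is its carbonyl carbon, O9 its carbonyl oxygen, and C5 also bears the methoxy oxygen. On the far end of the chain, the carbon C8 carries a methylene group, and that methylene is joined to the oxygen of an acetate ester. Between N4 and C8 stands N6, with the positive charge, tied to N4 by a single bond and to C8 by a triple bond. The starting material is a nitrile imine, an open chain with both charges side by side, and the reaction as drawn is `CO[C:5](=[O:9])[N-:4][N+:6]#[C:8]COC(C)=O>>CO[c:5]1[o:9][c:8](COC(C)=O)[n:6][n:4]1`. One molecule goes in and one comes out. The carbonyl oxygen O9 reaches the nitrile carbon C8, and the new bond C8-O9 forms. C5-O9 drops to a single bond, N4-C5 rises to a double bond, and C8-N6 goes from a triple to a double bond. No bond breaks in the drawing. The product is neutral and holds a new ring of five atoms, with one oxygen in it between the two ring carbons. We have computed 31 reactions of this reaction's class ourselves and counted them into a card (the numbers of one class's reactions, counted together); as drawn, each of them is a ring closure of an N-acyl nitrile imine to a 1,3,4-oxadiazole; they all start from a nitrile imine with a methoxycarbonyl group on the end nitrogen and a carbon group on the nitrile carbon. Electronic energies throughout, at ωB97M-V/def2-TZVP//B3LYP-D3(BJ)/def2-SVP in the gas phase; barriers are measured from the minimum at the reactant end of the path. Eight of ten barriers of the card lie between 6.4 kcal/mol and 7.9 kcal/mol; the median is 7.0 kcal/mol. The card's test on itself: each member is left out in turn and given the median of the others; the mean absolute error is 0.6 kcal/mol, and 90% of the estimates lie within two kcal/mol. For this reaction the estimate, the median of the other members, is 7.0 kcal/mol. This reaction's own calculation finds a barrier of 6.7 kcal/mol. Among the card's barriers this one lies inside the span that holds eight of ten. Estimate and calculation lie 0.3 kcal/mol apart, the estimate too high; on the mean the card errs by 0.6 kcal/mol, so this miss is the smaller. At the saddle point, in eight of ten of the card's reactions C8-O9 measures between 2.17 Å and 2.24 Å; the card's estimate is 2.23 Å, the calculated length 2.24 Å.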